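`CC(C)C[C:7](=[O:5])[Si:4](C)(C)C`

What does this step do to its bonds, and what correction does its reaction energy carry? An isobutyl group and a trimethylsilyl group sit on the carbonyl carbon C7: the methylene end of the isobutyl group is bonded to C7, the silicon Si4 of the trimethylsilyl group is bonded to C7 as well, and O5 is the carbonyl oxygen. The reaction as drawn is `CC(C)C[C:7](=[O:5])[Si:4](C)(C)C>>CC(C)C[C:7][O:5][Si:4](C)(C)C`. As drawn, from left to right, this step is a 1,2-shift of silicon from carbon to oxygen in an acylsilane. The left side is one neutral molecule, `CC(C)C[C:7](=[O:5])[Si:4](C)(C)C`, and the right side is again one neutral molecule, `CC(C)C[C:7][O:5][Si:4](C)(C)C`, a siloxycarbene with C7 as the carbene carbon. Neither molecule contains a ring, and neither carries a formal charge. On the product side Si4-O5 forms, a new bond between the silicon and the oxygen that was the carbonyl oxygen. Si4-C7 breaks, so the silicon is bonded to O5 and no longer to C7. C7-O5 drops to a single bond. O5 is terminal on the left and bridges C7 and Si4 on the right. The bond count at C7, with the double bond counted as two, is four on the left and two on the right, and C7 holds no hydrogen on either side. In this class one molecule becomes another; geometries, harmonic frequencies and energies are all computed at B3LYP-D3(BJ)/def2-SVP in the gas phase; both reaction energies are differences between the reactant and the product, each at its lowest located minimum, product side less reactant side. A correction of -1.0 kcal/mol leads from this step's reaction energy of 30.2 kcal/mol in electronic energy to 29.2 kcal/mol with zero-point energy. With the count of molecules unchanged no vibration is won from free motion or lost to it; each vibration holds zero-point energy even at absolute zero, and the correction comes from how stiff the vibrations are on either side. Over all 14,077 computed steps in which one molecule becomes another, whatever their class, none larger than 26 non-hydrogen atoms, the corrections centre on a median of 0.0 kcal/mol, with four in five between -0.9 kcal/mol and +1.8 kcal/mol; for any such step of a class not counted here the electronic reaction energy stands as the estimate; margin 1.8 kcal/mol. Counting this class alone, 105 steps give a median correction of -0.7 kcal/mol, four in five between -0.9 kcal/mol and -0.3 kcal/mol; this step's own correction lies under that range. For a further step of the class: take 0.7 kcal/mol off its electronic reaction energy to obtain the one with zero-point energy; margin 0.4 kcal/mol, that range's farthest reach from its median; the two margins come from how far the corrections scatter; the error of the level itself is in neither. Here the rule by the count of molecules leaves 30.2 kcal/mol as it stands, and the calculation gives 29.2 kcal/mol: a gap of 1.0 kcal/mol, inside that rule's margin of 1.8 kcal/mol. With the class known, 30.2 kcal/mol less 0.7 kcal/mol comes to 29.5 kcal/mol, which leaves 0.3 kcal/mol to the computed 29.2 kcal/mol, inside the class's margin of 0.4 kcal/mol; here the class's rule comes nearer; a step beyond the end of the class's range that lies nearer the median can still lie inside the class's margin, which is that range's longer side.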